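What could the forecaster see, and what stayed hidden? The structures lay open: `COCc1ccc([C:1]#[N+:3][S-:7])cc1.Br[C:2]#[CH:5]>>COCc1ccc(-[c:1]2[n:3][s:7][c:2](Br)[cH:5]2)cc1`. The step drawn here, read from left to right, is a 1,3-dipolar cycloaddition of a nitrile sulfide to an alkyne. Partner A is `COCc1ccc([C:1]#[N+:3][S-:7])cc1`, which bears C1, N3 and S7, and partner B is `[CH:5]#[C:2]Br`, which bears C2 and C5.

The drawing can be read without any computer. In partner A, C1 carries the aryl ring and a triple bond to N3, and N3 is bonded to S7; N3 bears the positive formal charge and S7 the negative one. In partner B, C2 bears the bromine, C5 bears the hydrogen, and a triple bond joins them. The drawing demands two new bonds, C1-C5 and S7-C2. The product as drawn holds a five-membered ring. The forecaster could see none of the numbers: how high the barrier stands, how long the two forming bonds are at the transition state, and where that state lies along the path.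

The forecaster reasoned that the aryl group on C1 would stabilize the dipole somewhat. The forecaster judged that nitrile sulfides should be reactive dipoles all the same. It thought the bromine on C2 would polarize the alkyne, with C2 as the electrophilic site for S7 and C5 as the partner of the electrophilic C1. The forecaster concluded that this complementary polarization should keep the barrier down. The forecaster reasoned that bonds to sulfur would be long and soft, so S7-C2 should stand considerably longer than C1-C5 at the saddle point. The forecaster inferred that a strongly exergonic step should have an early transition state, with both forming bonds still distant from their final lengths.

What has to be settled at the outset is the shape of the path itself. The path has a single stage, and its saddle point carries a single imaginary frequency of 381i cm-1.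

Next, how high is that saddle point? Energies are given in free energy (harmonic, 1 atm) at B3LYP-D3(BJ)/def2-TZVP//B3LYP-D3(BJ)/def2-SVP in the gas phase, unless something else is named, and a barrier is counted from the complex of the two partners. Keeping the structures of the saddle point and of the minima on both sides as B3LYP-D3(BJ)/def2-SVP gave them, the barrier in free energy (harmonic, 1 atm) above the complex of the two partners in the gas phase is 16.1 kcal/mol at B3LYP-D3(BJ)/def2-SVP, 18.5 kcal/mol at M06-2X/6-31G(d), 15.8 kcal/mol at PBE0-D3(BJ)/def2-TZVP, 20.1 kcal/mol at ωB97X-D/def2-TZVP and 17.0 kcal/mol at B3LYP-D3(BJ)/def2-TZVP. The blind forecast of 19.0 kcal/mol for the barrier in free energy (harmonic, 1 atm) above the complex of the two partners at B3LYP-D3(BJ)/def2-TZVP//B3LYP-D3(BJ)/def2-SVP in the gas phase lies 2.0 kcal/mol over the calculated value and counts as a hit.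

What does the step release? For the step as a whole the calculation has a reaction energy of -69.5 kcal/mol in free energy (harmonic, 1 atm) between the minima at the two ends of the path at B3LYP-D3(BJ)/def2-TZVP//B3LYP-D3(BJ)/def2-SVP in the gas phase.

Does a surrounding medium alter the climb? Going from the gas phase to the SMD (solvation model based on density) continuum model of toluene at B3LYP-D3(BJ)/def2-SVP, in electronic energy, raises the barrier, counted from the separated molecules, by 1.4 kcal/mol. Going from the gas phase to the SMD (solvation model based on density) continuum model of acetonitrile at B3LYP-D3(BJ)/def2-SVP, in electronic energy, raises the barrier, counted from the separated molecules, by 1.6 kcal/mol.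

Now the geometry, one bond at a time. For the carbon-carbon bond, the optimised structures hold a C1-C5 distance of 1.44 Å at the product end of the path and a C1-C5 distance of 2.33 Å at the transition state. The forecast of 2.25 Å for C1-C5 is 0.08 Å shorter than the calculated value and counts as a hit.

The sulfur-carbon bond comes next. Here the optimised structures hold an S7-C2 distance of 1.73 Å at the product end of the path and an S7-C2 distance of 2.75 Å at the transition state. The forecast of 2.50 Å for S7-C2 is 0.25 Å shorter than the calculated value.

Which bond carries the motion across the saddle point? Of the stretching of the two forming bonds in the imaginary mode, C1-C5 makes up 68%.

Are the partners talking to each other electronically at this stage? The two frontier gaps are a gap of 5.7 eV from the HOMO of partner A to the LUMO of partner B at B3LYP-D3(BJ)/def2-SVP and a gap of 5.5 eV from the HOMO of partner B to the LUMO of partner A at B3LYP-D3(BJ)/def2-SVP.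

How far along the path does this saddle point stand? The yardstick is bond order: charges are IAO charges and bond orders are Wiberg bond orders in the IAO basis, at B3LYP-D3(BJ)/def2-SVP. The two forming bonds show a C1-C5 bond order of 0.22 at the transition state and an S7-C2 bond order of 0.21. The multiple bonds of the two partners show a C1-N3 bond order of 2.17 and a C5-C2 bond order of 2.61. Has charge moved by this point? Partner A has given up 0.09 e of charge at the transition state, and partner B has taken up 0.09 e of charge at the transition state. One question remains, the position of the saddle point. On average the two forming bonds stand at 18% of their change in bond order at the transition state, and S7-C2 and C1-C5 are about equally far along at the transition state. The blind forecast that the transition state would be early holds: this is an early transition state. On the same geometries the more reliable ωB97M-V/def2-TZVP puts this step's reaction energy about 8 kcal/mol lower than B3LYP-D3(BJ)/def2-TZVP does, which would make it about -78 kcal/mol in free energy.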